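`[H]/N=[C:4](/[CH:2]=[N:3]\[H])[NH2:1]`

In the reactant the carbon C4 carries three groups: the amino nitrogen N1, an imine nitrogen bearing one hydrogen, and the neighbouring carbon C2. C2 carries one hydrogen and is double-bonded to N3, which bears one hydrogen of its own. N1 and N3 therefore sit on adjacent carbons, N1 on C4 and N3 on C2. The step under study is `[H]/N=[C:4](/[CH:2]=[N:3]\[H])[NH2:1]>>N=[C:4]=[CH:2][NH:3][NH2:1]`. Comparing the two sides, N1 changes its partner: N1-N3 forms and C4-N1 breaks. N1 keeps its two hydrogens. C4-C2 rises to a double bond and C2-N3 drops to a single bond, while the imine nitrogen stays on C4. The reacting atoms N1, C4, C2 and N3 form a ring of four atoms at the transition state.

The forecaster reasoned that a four-centre shift of this kind would suffer from poor orbital overlap. It expected the loss of conjugation to add to the barrier. The forecaster argued that the driving force would be unfavourable, with a cumulated ketenimine and a weak nitrogen-nitrogen single bond replacing two strong carbon-nitrogen bonds. It expected a markedly endothermic step, and it reasoned that such a step should place the transition state close to the product. The transition state was therefore expected to be late, with N1-N3 largely formed and C4-N1 essentially gone. The forecaster reasoned that N1 could not bond well to N3 while still fully attached to C4. It argued that the ring would be too small to keep both interactions strong. C4-N1 would then lengthen considerably before N1-N3 came into bonding range, with the break leading and the formation following. The forecaster reasoned that the migrating group would stay attached at one end throughout, so the path should run in a single stage with one transition state and no hidden intermediate.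

The path can now be followed from the reactant end. The level is B3LYP-D3(BJ)/def2-SVP in the gas phase and the energies are given in electronic energy, unless something else is named; a barrier is counted from the minimum at the reactant end of the path. By bond order is meant the Wiberg bond order in the IAO basis, by charge the IAO charge. The bonds to N1 are the ones to watch, and the question is what they look like near the top of the climb. 50% into the stretch of the path in which the bonds change, the electronic energy at B3LYP-D3(BJ)/def2-SVP in the gas phase stands at 97.3 kcal/mol above the minimum at the reactant end of the path; N1-N3 is 1.72 Å long (bond order 0.76), C4-N1 is 1.60 Å long (0.77).

Where on the path is the transition state? The transition state lies at 49% of the stretch of the path in which the bonds change. N1-N3 is further along than C4-N1 at the transition state. On its position, the blind forecast that the transition state would be late does not hold: judged by how far the bond changes have come, the transition state is central.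

How high is the climb to that saddle point? The calculation gives a 97.4 kcal/mol barrier in electronic energy above the minimum at the reactant end of the path at B3LYP-D3(BJ)/def2-SVP in the gas phase. Beside it stands a 98.3 kcal/mol barrier in electronic energy above the minimum at the reactant end of the path at ωB97M-V/def2-TZVP//B3LYP-D3(BJ)/def2-SVP in the gas phase. The blind forecast of 62.0 kcal/mol for the barrier in electronic energy above the minimum at the reactant end of the path at B3LYP-D3(BJ)/def2-SVP in the gas phase came out 35.4 kcal/mol too low.

Do the two bonds change together or one after the other? N1-N3 is half changed at 43% of the stretch of the path in which the bonds change, and C4-N1 is half changed at 65% of that stretch. Concerning the sequence, the blind forecast that C4-N1 would change before N1-N3 along the path has the numbers leaning against it: they put N1-N3 ahead, though not by enough on every measure for a firm call. The forecast that the path would run in one stage holds: the path runs in one stage.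

The next place to look is the far edge of the stretch in which the bonds change, where the distance from N1 to C4 and the new link between the two nitrogens can be read once more. 100% into the stretch of the path in which the bonds change, the electronic energy at B3LYP-D3(BJ)/def2-SVP in the gas phase stands at 61.6 kcal/mol above the minimum at the reactant end of the path; N1-N3 is 1.45 Å long (bond order 1.00), C4-N1 is 2.20 Å long (0.09). The point at 100% of that stretch is not the path's end: its energy stands 13.7 kcal/mol above the minimum at the product end of the path. The step comes with a reaction energy of 47.9 kcal/mol in electronic energy between the minima at the two ends of the path at B3LYP-D3(BJ)/def2-SVP in the gas phase.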